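Let us begin with what the forecaster could see: the structures, the bonds that change, the level, the medium and the question asked. The forecaster could see no barrier, no length of a forming bond and no place of the saddle point on the path. We put the same drawing on the board: `C/[N+:2]([CH2-:4])=[CH:7]/[C:9](C)=[O:3].FC(F)(F)OC[C:8]#[CH:6]>>C[N:2]1[CH2:4][C:8](COC(F)(F)F)=[CH:6][C@@H:7]1[C:9](C)=[O:3]`. The step drawn here, read from left to right, is a 1,3-dipolar cycloaddition of an azomethine ylide to an alkyne. Partner A is `[CH2-:4]/[N+:2](C)=[CH:7]\[C:9](C)=[O:3]`, which bears N2, O3, C4, C7 and C9, and partner B is `[CH:6]#[C:8]COC(F)(F)F`, which bears C6 and C8.

We read partner A along its chain. N2 carries a methyl group and stands between the methylene end C4 and C7. C7 carries the acetyl group through C9, with O3 as its carbonyl oxygen. As drawn, N2 bears the positive formal charge, C4 bears the negative one, and N2 is doubly bonded to C7. In partner B, C6 is the terminal carbon of the triple bond, and C8 carries a methylene group that leads through oxygen to the trifluoromethyl group. Two bonds form: C7-C6 and C4-C8. The triple bond C6-C8 drops to a double bond, and the double bond N2-C7 drops to a single bond. The product holds a five-membered ring with one nitrogen in it, and the acetyl group stays on the ring.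

From these structures the forecaster reasoned that the bare methylene end C4 would carry the larger share of negative charge. It thought that the acetyl group would drain density away from C7. The forecaster judged that the substituent on C8 would withdraw only weakly through its methylene group. It expected C4-C8 to be the more advanced forming bond at the transition state, and C7-C6 should stay slightly longer. The forecaster reasoned that an alkyne would be stiffer and less electron-rich than an alkene, and that the barrier from the complex would be larger than for a typical electron-poor alkene partner. The forecaster pictured stretched forming bonds and a triple bond only beginning to bend, and it concluded that the transition state would sit in the middle of the path.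

Now we go to the computed structures. The path runs in one stage, and the saddle point has a single imaginary frequency of 324i cm-1. We measure the bond from C7 to the terminal carbon on the optimised structure and find C7-C6 at 2.46 Å at the transition state. The forecast of 2.38 Å for C7-C6 proved 0.08 Å too short, which counts as a hit. At the methylene end, the same structure has C4-C8 at 2.36 Å. The forecast of 2.24 Å for C4-C8 proved 0.12 Å too short, which counts as a hit. For scale we look at the finished ring, with C7-C6 at 1.52 Å at the product end of the path and C4-C8 at 1.52 Å. We ask next how the motion over the saddle divides between the two bonds. C7-C6 makes up 34% of the stretching of the two forming bonds in the imaginary mode, and C4-C8 makes up 66% of the stretching of the two forming bonds in the imaginary mode.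

Now the height of the climb. Unless something else is named, an energy here is an electronic energy at PBE0-D3(BJ)/def2-TZVP on geometries from B3LYP-D3(BJ)/def2-SVP in the gas phase and a barrier is counted from the complex of the two partners. With the saddle point and the minima on both sides kept as optimised at B3LYP-D3(BJ)/def2-SVP, the barrier in electronic energy above the complex of the two partners in the gas phase comes to 9.3 kcal/mol at B3LYP-D3(BJ)/def2-SVP, 8.6 kcal/mol at B3LYP-D3(BJ)/6-31G(d), 9.7 kcal/mol at M06-2X/6-311+G(d,p), 11.7 kcal/mol at ωB97X-D/def2-TZVP and 7.5 kcal/mol at PBE0-D3(BJ)/def2-TZVP. The blind forecast of 11.0 kcal/mol for the barrier in electronic energy above the complex of the two partners at PBE0-D3(BJ)/def2-TZVP//B3LYP-D3(BJ)/def2-SVP in the gas phase proved 3.5 kcal/mol too high.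

Next we swap the gas phase for a continuum. At B3LYP-D3(BJ)/def2-SVP, in electronic energy, the SMD (solvation model based on density) continuum model of toluene in place of the gas phase raises the barrier, counted from the separated molecules, by 1.8 kcal/mol. For the second medium, at B3LYP-D3(BJ)/def2-SVP, in electronic energy, the SMD (solvation model based on density) continuum model of acetonitrile in place of the gas phase raises the barrier, counted from the separated molecules, by 3.3 kcal/mol. Back in the gas phase, we follow the path on to the ring, and next on the board comes a -64.3 kcal/mol reaction energy in electronic energy between the minima at the two ends of the path at PBE0-D3(BJ)/def2-TZVP//B3LYP-D3(BJ)/def2-SVP in the gas phase. We also compare the frontier orbitals of the two partners. The gap from the HOMO of partner A to the LUMO of partner B at B3LYP-D3(BJ)/def2-SVP, 5.2 eV, is smaller than the gap from the HOMO of partner B to the LUMO of partner A at B3LYP-D3(BJ)/def2-SVP, 6.7 eV.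

That leaves the look of the saddle point. The charges are IAO charges and the bond orders are of Wiberg's kind, in the IAO basis, at B3LYP-D3(BJ)/def2-SVP. On the two new bonds we read a C7-C6 bond order of 0.22 at the transition state and a C4-C8 bond order of 0.25. The triple bond of partner B stands at a C6-C8 bond order of 2.57. Within partner A the calculation has a C4-N2 bond order of 1.41 and a C9-O3 bond order of 1.69. How far have the forming bonds travelled? C7-C6 has covered 22% of the way to its product bond order, and C4-C8 has covered 25% of the way to its product bond order. The two forming bonds have made 23% of their change in bond order on average. At the transition state, C4-C8 and C7-C6 are about equally far along. And the place of the saddle point on the path? The blind forecast that the transition state would be central does not hold: the transition state is early.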